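Which bonds have to be made and broken in `C/[CH:8]=[CH:4]/[CH:1]=[CH:2]\[C:6](c1ncco1)=[C:7]=O>>C[C@H:8]1[CH:4]=[CH:1][CH:2]=[C:6](c2ncco2)[C:7]1=O`, and where does the barrier of this step stand among its like?

As drawn, from left to right, this step is a six-electron ring closure of a dienylketene to a cyclohexa-2,4-dienone.

C7-C8 is the one bond that forms, and none breaks. Along the chain, C7-C6 drops to a single bond, C6-C2 rises to a double bond, C2-C1 drops to a single bond, C1-C4 rises to a double bond and C4-C8 drops to a single bond. The reactant has its ketene at one end of that chain: C7 carries the oxygen and is doubly bonded to C6, and C6 bears an oxazole ring, attached through the ring carbon that lies between nitrogen and oxygen. At the other end, C8 bears a methyl group and one hydrogen. Across C2-C1, C4 and C6 are drawn cis to each other. In the product, the new bond closes a six-membered carbocycle, with C7 as its ketone carbon and C8 as a stereocentre, drawn as one enantiomer, that bears the methyl group and the hydrogen.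

Geometries from B3LYP-D3(BJ)/def2-SVP; on them electronic energies in the gas phase, barriers from the reactant at its lowest located minimum. +1.5 kcal/mol: by so much this step's barrier moves from B3LYP-D3(BJ)/def2-SVP, 7.7 kcal/mol, to B3LYP-D3(BJ)/def2-TZVP, 9.2 kcal/mol. That move has a median of +1.3 kcal/mol in its class (115 steps computed alike) and runs from +0.9 kcal/mol to +1.8 kcal/mol in eight of ten: this step lies inside that span. What carries over to a next step computed alike is the barrier at B3LYP-D3(BJ)/def2-SVP plus the class's median, with an allowance of 0.5 kcal/mol, as an estimate of the barrier at B3LYP-D3(BJ)/def2-TZVP: in the class itself that held for eight of ten or more of the steps. Left as it stands, this step's 7.7 kcal/mol at B3LYP-D3(BJ)/def2-SVP lies 1.5 kcal/mol from its barrier at B3LYP-D3(BJ)/def2-TZVP; the class's median added gives a sum of 9.0 kcal/mol, 0.2 kcal/mol away: within the allowance. This step is one of the 115 steps counted.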